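I start with what is drawn. The reaction is `C[C:7]#[N+:1][CH2-:4].COC(=O)C[C:2](C)=[CH2:8]>>COC(=O)C[C@@:2]1(C)[CH2:4][N:1]=[C:7](C)[CH2:8]1`. One molecule is `C[C:7]#[N+:1][CH2-:4]`, a nitrile ylide, and the other is the alkene `COC(=O)C[C:2](C)=[CH2:8]`. Two bonds form: C7-C8 and C4-C2. The product `COC(=O)C[C@@:2]1(C)[CH2:4][N:1]=[C:7](C)[CH2:8]1` has a five-membered ring. C8 is a bare methylene end of the double bond. C2 carries a methyl group and the group I am changing. In the (methoxycarbonyl)methyl member, a methylene stands between C2 and the ester group. In the propanoyl member, `CCC(=O)[C:2](C)=[CH2:8]`, the ketone carbonyl sits directly on C2. That settles where the change stands: on an atom that gains a bond.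

What should this do to the barrier? The forecaster reasoned that the ylide would be a strongly nucleophilic partner. The forecaster argued that the saturated methylene would insulate the ester from the double bond. It expected the ketone to stay conjugated with the double bond and to pull the empty orbital of the alkene down. The forecaster concluded that the propanoyl member would have the lower barrier, and it guessed the size of the gap too.

I need a convention for the energies: unless something else is named, an energy here is an electronic energy at ωB97M-V/def2-TZVP on geometries from B3LYP-D3(BJ)/def2-SVP in the gas phase and a barrier is counted from the separated molecules. The blind forecast that the propanoyl member would have the lower barrier holds: the barrier in electronic energy above the separated molecules at ωB97M-V/def2-TZVP//B3LYP-D3(BJ)/def2-SVP in the gas phase for the propanoyl member, 1.1 kcal/mol, is lower than that for the (methoxycarbonyl)methyl member, 8.2 kcal/mol. The blind forecast of 4.0 kcal/mol for the gap by which the propanoyl member would lie below the other, both barriers taken in electronic energy above the separated molecules at ωB97M-V/def2-TZVP//B3LYP-D3(BJ)/def2-SVP in the gas phase, came out 3.1 kcal/mol too small. Stated from one member to the other, the barrier in electronic energy above the separated molecules at ωB97M-V/def2-TZVP//B3LYP-D3(BJ)/def2-SVP in the gas phase of the propanoyl member lies 7.1 kcal/mol below that of the (methoxycarbonyl)methyl member.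

Now I look at the transition states. For what comes next, by bond order is meant the Wiberg bond order in the IAO basis, by charge the IAO charge, at B3LYP-D3(BJ)/def2-SVP. The changed group sits on C2. I take C4-C2 now. C4-C2 at the transition state of the (methoxycarbonyl)methyl member, 2.53 Å, is shorter than that bond at the transition state of the propanoyl member, 2.70 Å. Then I turn to the other new bond, C7-C8. C7-C8 at the transition state of the propanoyl member, 2.36 Å, is shorter than that bond at the transition state of the (methoxycarbonyl)methyl member, 2.41 Å.

How do the two bonds stand within each member? I begin with the (methoxycarbonyl)methyl member. C4-C2 at the transition state of the (methoxycarbonyl)methyl member, 2.53 Å, is longer than C7-C8, 2.41 Å. C7-C8 and C4-C2 are about equally far along at the transition state of the (methoxycarbonyl)methyl member. I move on to the propanoyl member. C7-C8 at the transition state of the propanoyl member, 2.36 Å, is shorter than C4-C2, 2.70 Å. As for the position on the path, the transition state is early in both members.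

I check the charges next, beginning at the substituted carbon. The charge on C2 at the transition state of the propanoyl member, -0.06 e, is more negative than that at the transition state of the (methoxycarbonyl)methyl member, 0.00 e. Its partner in the double bond comes next. The charge on C8 at the transition state of the propanoyl member, -0.27 e, is more positive than that at the transition state of the (methoxycarbonyl)methyl member, -0.31 e. On the ylide side, I read C7. The charge on C7 at the transition state of the (methoxycarbonyl)methyl member, 0.06 e, and that at the transition state of the propanoyl member, 0.07 e, are about the same.

Where does the step end? I compare the two products with their starting molecules. The reaction energy in electronic energy between the separate, relaxed molecules of the two sides at ωB97M-V/def2-TZVP//B3LYP-D3(BJ)/def2-SVP in the gas phase for the propanoyl member, -76.4 kcal/mol, is higher than that for the (methoxycarbonyl)methyl member, -79.8 kcal/mol.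

Does the C4-C2 distance at the transition state go along with the barrier here?

In this pair the lower barrier in electronic energy above the separated molecules at ωB97M-V/def2-TZVP//B3LYP-D3(BJ)/def2-SVP in the gas phase goes with the longer C4-C2 distance at the transition state.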